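`C=[C:9]=[CH:6][C:8](=O)[O:4]C`

Take the ring of four reacting atoms at the saddle point, C6, C8, O4 and C9, and read them off the drawing of the step: `C=[C:9]=[CH:6][C:8](=O)[O:4]C>>C=[C:9]1[C:8](=O)[CH:6]1[O:4]C`. In this step a carbon-carbon bond forms, a carbon-oxygen bond forms, a carbon-oxygen bond breaks and a carbon-carbon double bond becomes a single bond; the steps of its class, steps that start from one molecule, taken from a public data set and computed anew, all share this pattern of bonds between the same elements. Membership goes by the changing bonds and by which of them share an atom, not by what else the molecule bears; the largest member has 10 non-hydrogen atoms. What is the starting molecule? It is an allene that carries a methyl ester: a terminal methylene carbon is double-bonded to C9, and C9 is double-bonded to C6. C9 bears no hydrogen. C6 bears one hydrogen and is joined to C8, the ester carbon. C8 bears the carbonyl oxygen and O4, and O4 carries the methyl group. Which bonds change? C8-O4 breaks and C6-O4 forms, which places the methoxy group on C6. C8-C9 forms, a new bond between two atoms that the reactant joins only through C6. C6-C9 drops to a single bond. What is new in the product? It has a three-membered carbon ring of C6, C8 and C9, a cyclopropanone: C8 is the ring's carbonyl carbon, C9 bears the exocyclic methylene group, and C6 bears its hydrogen and the methoxy group. The two barriers are taken from the minimum at the reactant end of the path; one level serves throughout, B3LYP-D3(BJ)/def2-SVP in the gas phase, for geometries and harmonic frequencies too; in this class one molecule passes through the saddle point. Vibrations keep half a quantum each even at absolute zero: the zero-point energy; its change on the way to the saddle point goes into the barrier. For this step the calculation gives 88.4 kcal/mol in electronic energy and 85.3 kcal/mol with zero-point energy: its correction is -3.1 kcal/mol. 120 steps counted for the class: a median correction of -2.5 kcal/mol, four in five between -3.4 kcal/mol and -1.7 kcal/mol; this step's correction lies inside that range. The rule to carry over: electronic barrier less 2.5 kcal/mol gives the barrier with zero-point energy, within 0.9 kcal/mol for at least four in five counted steps. The rule's answer for this step is 85.9 kcal/mol, the calculated barrier 85.3 kcal/mol; they part by 0.6 kcal/mol: inside the margin.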